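`Fc1ccccc1CC[S@H+:5][SiH2-:2]`

Look at the two bonds in play, Si2-H5 and S5-H5, in the reaction as drawn: `Fc1ccccc1CC[S@H+:5][SiH2-:2]>>Fc1ccccc1CC[S:5][SiH3:2]`. The step drawn here, read from left to right, is a shift of a hydrogen from sulfur to silicon in the Lewis adduct of a silylene with a single thiol molecule, the second half of the insertion into the S-H bond, computed in the gas phase.

What does the left side hold? It holds one molecule, the adduct, neutral overall, with a formal plus on S5 and a formal minus on Si2. A two-carbon chain links S5 to a benzene ring, and that ring bears a fluorine on the carbon next to the one carrying the chain. What does the right side hold? It also holds one molecule, the silyl sulfide, and no atom in it has a formal charge. Which bond is new there? Si2-H5 forms, which gives Si2 three hydrogens, H5 among them. Which bond is gone? S5-H5 breaks, and S5 has no hydrogen on the right. What else can you read at the reacting atoms? On the left, S5 has three bonds and is drawn as a stereocentre, while Si2 has three bonds. On the right, S5 has two bonds and no stereo mark, while Si2 has four bonds.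

A single level serves throughout, B3LYP-D3(BJ)/def2-SVP in the gas phase, for geometries and harmonic frequencies too; the class is one in which one molecule becomes another; each reaction energy is the difference between the reactant and the product, each at its lowest located minimum: what the product side has, less what the reactant side has; for the free energies every species is an ideal gas at 1 atm and 298.15 K; the entropy term is minus the temperature times the change of entropy, product side less reactant side, a plus sign for entropy lost. This step's reaction energy: -40.3 kcal/mol in electronic energy, -39.4 kcal/mol in free energy; the correction is +0.9 kcal/mol. +0.4 kcal/mol is the entropy term by itself: with the count of molecules unchanged, translation carries over and rotation nearly so; zero-point energy and thermal enthalpy account for the other +0.5 kcal/mol of the correction. Taking every class together, over 17,607 computed steps in which one molecule becomes another, none larger than 26 non-hydrogen atoms, the median correction is +0.1 kcal/mol, four in five from -1.6 kcal/mol to +3.1 kcal/mol; for any such step of a class not counted here the rule by the count of molecules lets the electronic reaction energy stand as the estimate; margin 3.0 kcal/mol. Counting this class alone, 141 steps give a median correction of +1.3 kcal/mol, four in five between +0.5 kcal/mol and +2.2 kcal/mol; the step told here stands inside that range. To estimate the reaction energy in free energy of a further step of this class, add 1.3 kcal/mol to its electronic reaction energy and allow a margin of 0.9 kcal/mol, and at least four in five of the counted corrections lie that near the median; the margins told here describe the correction's spread, not the reaction energy's accuracy; this class's margin exceeds half of its median correction (0.9 kcal/mol against 1.3 kcal/mol): four in five counted steps are corrected the same way, by anything from +0.5 kcal/mol to +2.2 kcal/mol, so the class's rule gives the sign rather than the amount. This step by the count of molecules: -40.3 kcal/mol unchanged, against -39.4 kcal/mol from the calculation, a gap of 0.9 kcal/mol, inside the count's margin of 3.0 kcal/mol. With the class's median instead, -40.3 kcal/mol plus 1.3 kcal/mol makes -39.0 kcal/mol, 0.4 kcal/mol away from the computed -39.4 kcal/mol, inside the class's margin of 0.9 kcal/mol; the nearer estimate is the class's.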